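`C[C:2]1=[CH:9][C@H:7]2[CH2:1][CH2:3][C@@H:8]1[C:5]([N+](=O)[O-])=[C:4]2C(F)(F)F>>C[c:2]1[cH:8][c:5]([N+](=O)[O-])[c:4](C(F)(F)F)[cH:7][cH:9]1.[CH2:3]=[CH2:1]`

`N#C[C:2]1=[CH:9][C@H:7]2[CH2:1][CH2:3][C@@H:8]1[C:5]([N+](=O)[O-])=[C:4]2C(F)(F)F>>N#C[c:2]1[cH:8][c:5]([N+](=O)[O-])[c:4](C(F)(F)F)[cH:7][cH:9]1.[CH2:3]=[CH2:1]`

The two reactions shown share their class: either one, taken from left to right as drawn, is a retro-Diels-Alder loss of an alkene from a bicyclooctadiene to an arene.

The methyl member and the cyano member share one frame on the left-hand side: a single bicyclic molecule whose bridgehead carbons, C7 and C8, are joined by three bridges. One bridge holds the methylene carbons C1 and C3, one holds C9 and C2, and one holds C4 and C5, with a trifluoromethyl group on C4 and a nitro group on C5. On the right-hand side of each reaction stand two molecules: ethene, made of C1 and C3, and a substituted benzene, whose ring is made of C2, C8, C5, C4, C7 and C9. The C7-C1 and C8-C3 bonds are gone. The C1-C3 bond rises to a double bond. The ring bonds C7-C9, C7-C4, C2-C8 and C8-C5, single on the left, and C9-C2 and C5-C4, double on the left, are bonds of the benzene ring on the right. The one group that is changed is on C2: a methyl group in the methyl member, a cyano group in the cyano member. On the left-hand side, C2 is next to the bridgehead C8, which holds the C8-C3 bond. On the right-hand side, the group is on the benzene ring, with C8 and C9 as the neighbours of C2 and C4 across the ring.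

Structures are not part of the comparison: reactants and products are those optimised at B3LYP-D3(BJ)/def2-SVP for both levels; lower means more negative or less positive, and a lower member is named only where the two differ by more than 1.0 kcal/mol; gas phase and electronic energy are common to the four reaction energies; for both members the reaction energy is taken between the separate, relaxed molecules of the two sides, right-hand side less left-hand side.

The reaction energies at B3LYP-D3(BJ)/def2-SVP are 2.9 kcal/mol (the methyl member) and 5.5 kcal/mol (the cyano member): a difference of 2.6 kcal/mol, and the methyl member lies lower.

At ωB97M-V/def2-TZVP the reaction energy of the methyl member is 5.8 kcal/mol and that of the cyano member 8.2 kcal/mol; the two differ by 2.4 kcal/mol, with the methyl member the lower.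

The difference, the cyano member's reaction energy less the methyl member's, is what a formal exchange would cost or give: the cyano member's reaction forwards together with the methyl member's backwards.

From B3LYP-D3(BJ)/def2-SVP to ωB97M-V/def2-TZVP, +2.9 kcal/mol is the shift of the methyl member's reaction energy and +2.7 kcal/mol that of the cyano member's: the difference goes from +2.6 kcal/mol to +2.4 kcal/mol, a change of 0.2 kcal/mol.

In this class, where 130 pairs of 110 reactions are counted, one reaction energy shifts by 4.4 kcal/mol and a pair's difference by 0.3 kcal/mol (median sizes); in eight pairs out of ten the difference changes by 0.8 kcal/mol at most; ranking is possible at B3LYP-D3(BJ)/def2-SVP for 70 pairs: at ωB97M-V/def2-TZVP the ranking comes out the same in 57, opposite in none, too close to call in 13; this pair was itself counted for the class.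

If a further pair from the class is to be judged, the difference at ωB97M-V/def2-TZVP can be put equal to the one at B3LYP-D3(BJ)/def2-SVP, a rule that is off by 0.8 kcal/mol or less eight times out of ten; the ranking is kept in 57 of 70 ranked pairs; for a single reaction energy the median shift is 4.4 kcal/mol: at least twice a difference's 0.3 kcal/mol; the accuracy of either level is not what these counts test.

The rule, applied to this pair, misses by 0.2 kcal/mol, within the 0.8 kcal/mol allowed; the ranking is the same both times: the methyl member lies lower at B3LYP-D3(BJ)/def2-SVP and at ωB97M-V/def2-TZVP.

How often such an estimate holds was counted on some computed cases of the class; for further cases it may hold less often.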